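In `C[c:2]1[n:7][n:6][n:9](-c2cccc(C3CCC3)c2)[n:3]1>>C[C:2]#[N+:3][N-:9]c1cccc(C2CCC2)c1.[N:7]#[N:6]`, the bonds that have to be broken are C2-N7 and N9-N6, and no pair of atoms that stood apart in the reactant becomes bonded. The step drawn here, read from left to right, is a loss of dinitrogen from a 2,5-disubstituted tetrazole to a nitrile imine.

What does the reactant look like? It holds a five-membered ring of one carbon and four nitrogens. Going round the ring, the atoms are C2, N7, N6, N9 and N3, and N3 is bonded back to C2. The drawn molecule carries no formal charge.

What sits on those ring atoms? C2 carries a methyl group. N9 carries a phenyl ring, and that phenyl ring has a cyclobutyl group meta to its bond to N9. N7, N6 and N3 carry no substituent. N3 therefore stands between the two substituted ring atoms, C2 and N9, while N7 and N6 form the unsubstituted pair on the opposite side of the ring.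

What leaves? Breaking C2-N7 and N9-N6 cuts the ring in two places and sets the pair N6 and N7 free as the second product. N6-N7 is drawn there as a triple bond.

What stays behind? An open chain remains, running from the methyl group through C2, N3 and N9 to the phenyl ring. C2-N3 is drawn in it as a triple bond, and C2 now bears the methyl group and N3 alone. N3 bears a formal positive charge, and N9 bears a formal negative charge and the phenyl ring. The phenyl ring and the cyclobutyl group are drawn alike on both sides of the arrow.

On geometries from B3LYP-D3(BJ)/def2-SVP throughout: electronic energies in the gas phase, with barriers from the minimum at the reactant end of the path. -3.4 kcal/mol: by so much this step's barrier moves from B3LYP-D3(BJ)/def2-SVP, 39.7 kcal/mol, to B3LYP-D3(BJ)/def2-TZVP, 36.3 kcal/mol. Of its class 55 steps are computed alike: for them that move has a median of -3.4 kcal/mol, and eight of ten lie between -3.7 kcal/mol and -3.3 kcal/mol: this step lies inside that span. A next step of this class computed alike: its barrier at B3LYP-D3(BJ)/def2-SVP plus the class's median, give or take 0.3 kcal/mol, is what to expect at B3LYP-D3(BJ)/def2-TZVP: it held in eight of ten or more of these steps. For this step the sum is 36.3 kcal/mol and the barrier at B3LYP-D3(BJ)/def2-TZVP 36.3 kcal/mol: 0.0 kcal/mol apart, within the allowance; taken as it is, the barrier at B3LYP-D3(BJ)/def2-SVP misses that at B3LYP-D3(BJ)/def2-TZVP by 3.4 kcal/mol; this step is itself among the 55 steps counted.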